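`O=c1o[cH:4][cH:7][c:2](C(F)(F)F)[cH:3]1.CO[C:1]#[C:5]C>>CO[C:1]1=[C:5](C)[C@@H:3]2C(=O)O[C@H:4]1[CH:7]=[C:2]2C(F)(F)F`

`CO[c:2]1[cH:7][cH:4]oc(=O)[cH:3]1.CO[C:1]#[C:5]C>>CO[C:2]1=[CH:7][C@@H:4]2OC(=O)[C@H:3]1[C:5](C)=[C:1]2OC`

The two reactions drawn here belong to one class: read from left to right, each is a Diels-Alder reaction of a 2-pyrone with an alkyne.

The single change between the two structures is the group on C2 of the pyrone: the trifluoromethyl member carries a trifluoromethyl group there, the methoxy member a methoxy group. Every other atom of the two reactions is the same. The pyrone is a six-membered ring that runs from the ring oxygen through the carbonyl carbon, C3, C2, C7 and C4 back to the ring oxygen. The alkyne, the same molecule in both members, holds the triple bond C5-C1, with a methoxy group on C1 and a methyl group on C5. In both reactions two bonds form, C3-C5 and C4-C1, and no bond is drawn as breaking. C2 receives no new bond. The changed group therefore stands on an atom directly next to C3, one end of the new bond C3-C5, and two bonds away from C4, one end of the new bond C4-C1. Each product is a bicyclic lactone: C5-C1 and C2-C7 are the double bonds of a new six-membered carbon ring through C1, C5, C3, C2, C7 and C4, and the ester unit of the pyrone spans C3 and C4 as a bridge.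

For either member a barrier is the height above the separated molecules; no lower barrier is named where the two lie within 1.0 kcal/mol; all barriers here are electronic energies in the gas phase; no structure is optimised anew for either level: the geometries are those of B3LYP-D3(BJ)/def2-SVP.

The barriers at M06-2X/def2-TZVP are 21.3 kcal/mol for the trifluoromethyl member and 27.8 kcal/mol for the methoxy member; the gap is 6.5 kcal/mol, and the lower barrier is the trifluoromethyl member's.

For the trifluoromethyl member the barrier at ωB97M-V/def2-TZVP is 20.0 kcal/mol, for the methoxy member it is 26.4 kcal/mol: the trifluoromethyl member has the lower one, by 6.4 kcal/mol.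

With the change of level the trifluoromethyl member's barrier moves by -1.3 kcal/mol and the methoxy member's by -1.4 kcal/mol; the gap, the methoxy member's barrier less the trifluoromethyl member's, goes from +6.5 kcal/mol to +6.4 kcal/mol: a move of 0.1 kcal/mol.

Across 533 counted pairs of 315 reactions in this class, the same change of level moves a barrier by 0.5 kcal/mol in the median and a pair's gap by 0.3 kcal/mol, sizes without sign; eight of ten gaps move by 0.6 kcal/mol or less; the order that is called at M06-2X/def2-TZVP, in 319 pairs, stands at ωB97M-V/def2-TZVP in 273, is turned round in none and is too close to call in 46; this pair is one of those counted.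

Where a further pair of the class comes in, what the gap is at M06-2X/def2-TZVP serves as the estimate at ωB97M-V/def2-TZVP, and 0.6 kcal/mol is what eight of ten keep within; a barrier by itself moves by 0.5 kcal/mol in the median, more than a gap (0.3 kcal/mol) but less than twice as far; none of these numbers says how accurate either level is.

This pair's gap moves by 0.1 kcal/mol, within the 0.6 kcal/mol that eight of ten keep; the pair's order holds: the trifluoromethyl member has the lower barrier at M06-2X/def2-TZVP and at ωB97M-V/def2-TZVP.

How often such an estimate holds was counted on some computed cases of the class; for further cases it may hold less often.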